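How high is the barrier when these two molecules join, and what margin should I keep on a further reaction of the same class?

Start with the drawing: `O=[C:7]=[CH2:1].CS[CH:6]=[C:4]=O>>CS[C@H:6]1[C:7](=O)[CH2:1][C:4]1=O`.

As drawn, from left to right, this step is a [2+2] cycloaddition of two ketenes to a cyclobutane-1,3-dione.

Now look at what sits on the reacting atoms. The left-hand molecule, `[CH2:1]=[C:7]=O`, is the unsubstituted ketene. Its methylene end, C1, carries two hydrogens and is doubly bonded to C7, and C7 is in turn doubly bonded to oxygen. The right-hand molecule, `CS[CH:6]=[C:4]=O`, is also a chain of carbon, carbon and oxygen. Its end carbon, C6, bears one hydrogen and a sulfur atom, and that sulfur carries a methyl group. C6 is doubly bonded to C4, and C4 is doubly bonded to oxygen. C7 and C4 therefore each stand between two double bonds and carry no hydrogen.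

Four carbon atoms take part: C1, C7, C6 and C4. In each new link, the end carbon of one molecule meets the central carbon of the other. C1-C4 forms, joining the methylene end of the left-hand molecule to the central carbon of the right-hand one. C7-C6 forms, joining the central carbon of the left-hand molecule to the sulfur-bearing carbon of the right-hand one. C1-C7 drops to a single bond, and C6-C4 drops to a single bond. The carbon-oxygen double bonds at C7 and C4 remain as drawn, and the sulfur and its methyl group remain on C6.

The product, `CS[CH:6]1[C:7](=O)[CH2:1][C:4]1=O`, has a new four-membered carbon ring. In it, C7 and C4 are ketone carbons, C1 is a methylene group between them, and C6 holds its hydrogen and the sulfur group.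

B3LYP-D3(BJ)/def2-SVP for energies, geometries and harmonic frequencies alike, ideal gases at 298.15 K and 1 atm each; in this class two molecules meet at the saddle point, and barriers count from the separated molecules.

The Gibbs free energy of activation is the electronic barrier plus the changes in zero-point energy and thermal enthalpy, plus the entropy term, which is minus the temperature times the change in entropy.

This reaction's barrier: 13.1 kcal/mol in electronic energy, 26.7 kcal/mol in free energy; the correction is +13.6 kcal/mol.

By itself the entropy term is +12.5 kcal/mol: two molecules that moved freely are one unit at the saddle point, and that motion is now vibration.

99 reactions counted for the class: a median correction of +13.8 kcal/mol, four in five between +12.9 kcal/mol and +14.7 kcal/mol; here it lies inside that range.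

What to try on a further reaction of the class: add 13.8 kcal/mol, allow a margin of 0.9 kcal/mol; at least four cases in five stayed inside that.

This reaction's own sum, 26.9 kcal/mol, misses the computed 26.7 kcal/mol by 0.2 kcal/mol: inside the margin.

How often such an estimate holds was counted on some computed cases of the class; for further cases it may hold less often.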